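How far along its path does the saddle point of this step lie, and does the step go with the others of its class?

Let us start at the reactant end of the path, where every bond stands as drawn, and with the reaction itself: `COC(=O)O[C:3]1=[C:4](C#N)[C@@H:5]2O[C@H:1]1[CH:2]=[CH:6]2>>COC(=O)O[c:3]1[c:4](C#N)[cH:5]o[cH:1]1.[CH:6]#[CH:2]`. The step drawn here, read from left to right, is a retro-Diels-Alder loss of an alkyne from a 7-oxanorbornadiene to a furan.

Take the reactant and walk round its atoms. C1 and C5 are the two bridgeheads of the bicycle, and each bears one hydrogen. Three bridges join them. One bridge is a single oxygen atom, bonded to both C1 and C5. Another runs through C2 and C6, which are joined by a double bond; C2 is bonded to C1, C6 is bonded to C5, and each of the two carries one hydrogen and no other group. The third bridge runs through C3 and C4, also joined by a double bond, and all the substituents of the molecule stand on this bridge. C3, bonded to C1, bears the oxygen of a methyl carbonate group. C4, bonded to C5, bears a cyano group.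

The two bridgeheads therefore have different neighbours. C1 stands next to the carbon with the carbonate group, and C5 stands next to the carbon with the cyano group.

Now read across the arrow. The right side holds two molecules, and neither these nor the reactant carries a formal charge. C5-C6 breaks, and C1-C2 breaks. Between atoms that were apart in the reactant, the drawing shows no new bond: the step only takes the bicycle apart. The piece made of C2 and C6 leaves as acetylene, and in the drawing C2-C6 rises to a triple bond.

The remainder is the furan, whose ring is made of the bridging oxygen, C1, C3, C4 and C5. As that ring is drawn, C5-C4 rises to a double bond, C3-C1 rises to a double bond, and C4-C3 drops to a single bond. The carbonate group stays on C3 and the cyano group stays on C4, and C1 and C5 keep their hydrogens as the two ring carbons beside the oxygen.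

How far have C5-C6 and C1-C2 come at the saddle point?

A bond's progress is the share made of its change in Wiberg bond order from end to end of the path; the energies, electronic, in the gas phase, at B3LYP-D3(BJ)/def2-SVP, count from the minimum at the reactant end of the path. The barrier comes to 39.3 kcal/mol, the reaction energy to +13.9 kcal/mol. The saddle point in numbers: C5-C6 2.13 Å (bond order 0.40) and C1-C2 2.19 Å (bond order 0.36). 61%: so far, on the mean, the two breaking bonds have come at the saddle point; over 224 steps of the class, computed alike, the median is 60%, and the middle eight tenths run from 59% to 63%: this step lies inside that span. Halved at the median of their reaction energies, +11.2 kcal/mol, these steps show a median of 60% at the saddle points of the less uphill half and of 61% in the other half: within a point of each other: in this class the two halves do not part; this step is of the more uphill half. Beside two other classes computed alike, from the most downhill on, each with its median reaction energy and the median of how far the bonds have come at its saddle points: 171 steps of the kind a 1,3-dipolar cycloaddition of a nitrile ylide to an alkene: -61.9 kcal/mol, 23%; 210 steps of the kind an electrocyclic ring opening of a cyclobutene: -9.5 kcal/mol, 45%; this step's own class, 224 steps: +11.2 kcal/mol, 60%. In this step's class the bonds have come within 3 points of the class's median in eight of ten or more of the steps: so much to allow for on a next step of the class. At the more reliable ωB97M-V/def2-TZVP the median reaction energy for the 1,3-dipolar cycloaddition of a nitrile ylide to an alkene would be about -70 kcal/mol in place of -61.9 kcal/mol.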